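What can anyone know before a single energy exists? The forecaster could see the structures, the bonds that change, the level and the medium, and it could see no number from the calculation. The reaction before it runs `C[N-:6][N+:5]#[C:9]C(F)(F)F.C1COC([C:2]#[CH:7])O1>>C[n:6]1[n:5][c:9](C(F)(F)F)[c:2](C2OCCO2)[cH:7]1`. As drawn, from left to right, this step is a 1,3-dipolar cycloaddition of a nitrile imine to an alkyne. Partner A is `C[N-:6][N+:5]#[C:9]C(F)(F)F`, which bears N5, N6 and C9, and partner B is `[CH:7]#[C:2]C1OCCO1`, which bears C2 and C7.

In partner A, C9 carries the trifluoromethyl group and is triple-bonded to N5, while N6 carries the methyl group. N5 bears a formal positive charge and N6 a formal negative one. In partner B, C2 carries the ring with its two oxygen atoms, and C7 is the terminal carbon with its hydrogen. Two bonds form, C9-C2 and N6-C7, and a five-membered ring closes that holds N5, N6, C9, C2 and C7. What the drawing leaves open is how high the barrier stands and what the transition state looks like.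

The forecaster reasoned that the trifluoromethyl group would pull electron density from C9 and make that end of the dipole the electrophilic one. It reasoned that the alkyne would be only weakly polarised. C9 was thought to meet an unfavourable partner in the substituted carbon C2. The forecaster expected that mismatch to make the path more demanding. The forecaster reasoned that the carbon end would be the more reactive one, so that C9-C2 should be the tighter of the two forming bonds and N6-C7 the looser. Both should still stand well short of their final ring lengths, and the forecaster concluded that the transition state would be early.

Is there a single saddle point to examine at all? The path has a single stage, and the transition state has a single imaginary frequency of 300i cm-1. Which motion carries the system across it? Of the stretching of the two forming bonds in the imaginary mode, C9-C2 makes up 52%.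

How far apart are the reacting atoms at that point? Take the contact between the trifluoromethyl-bearing carbon and the substituted alkyne carbon: the optimised structure has a C9-C2 distance of 2.37 Å at the transition state. The forecast of 2.25 Å for C9-C2 turned out 0.12 Å too short, which counts as a hit. The contact at the methyl-bearing nitrogen needs the same check, and there the structure has an N6-C7 distance of 2.40 Å. The forecast of 2.50 Å for N6-C7 turned out 0.10 Å too long, which counts as a hit. For scale, the finished ring has a C9-C2 distance of 1.42 Å at the product end of the path and an N6-C7 distance of 1.36 Å.

Distances still leave a question: how much bonding do they carry? Charges are IAO charges and bond orders are Wiberg bond orders in the IAO basis, at B3LYP-D3(BJ)/def2-SVP. The bond order of C9-C2 at the transition state, 0.21, and that of N6-C7, 0.19, are about the same. Measured along the route to the ring, C9-C2 has covered 16% of the way to its product bond order at the transition state, and N6-C7 has covered 15% of the way to its product bond order. The two forming bonds have made 15% of their change in bond order on average. The blind forecast that the transition state would be early holds: the transition state is early.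

What of the bonds already present in the partners? The same structure shows an N5-N6 bond order of 1.54 at the transition state, a C9-N5 bond order of 2.03 and a C2-C7 bond order of 2.65. And how much charge has crossed between the partners by then? Partner A has given up 0.04 e of charge at the transition state, and partner B has taken up 0.04 e of charge at the transition state. Which pair of frontier orbitals lies closer? The gap from the HOMO of partner B to the LUMO of partner A at B3LYP-D3(BJ)/def2-SVP, 5.9 eV, is smaller than the gap from the HOMO of partner A to the LUMO of partner B at B3LYP-D3(BJ)/def2-SVP, 7.6 eV.

The remaining question is the energy. The setting, unless another is named: free energy (low modes after Grimme, 1 M), ωB97X-D/def2-TZVP//B3LYP-D3(BJ)/def2-SVP, the gas phase, with a barrier measured from the complex of the two partners. The step as a whole comes with a reaction energy of -109.1 kcal/mol in free energy (low modes after Grimme, 1 M) between the minima at the two ends of the path at ωB97X-D/def2-TZVP//B3LYP-D3(BJ)/def2-SVP in the gas phase. For the climb itself the calculation gives a barrier of 12.5 kcal/mol in free energy (low modes after Grimme, 1 M) above the complex of the two partners at ωB97X-D/def2-TZVP//B3LYP-D3(BJ)/def2-SVP in the gas phase. The blind forecast of 21.0 kcal/mol for the barrier in free energy (low modes after Grimme, 1 M) above the complex of the two partners at ωB97X-D/def2-TZVP//B3LYP-D3(BJ)/def2-SVP in the gas phase turned out 8.5 kcal/mol too high.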